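I start with what is drawn. One molecule is `[CH:9]#[N+:8][O-:3]`: three atoms in a row, C9 with one hydrogen, N8 with a formal positive charge, O3 with a formal negative charge. The other is `CC/[CH:7]=[CH:2]/[N+](=O)[O-]`: a carbon-carbon double bond, C7 and C2. C7 bears an ethyl group. C2 bears a nitro group. The two groups stand on opposite sides of the double bond as drawn.

Now the product, `CC[C@H:7]1[O:3][N:8]=[CH:9][C@@H:2]1[N+](=O)[O-]`. I trace the ring: C7, O3, N8, C9, C2, back to C7. Five atoms. The ethyl group is still on C7, next to the ring oxygen. The nitro group is still on C2, next to C9.

I commit to the bond list. C9-C2 forms. O3-C7 forms. That makes two new bonds, one at each end of the three-atom molecule. C9-N8 drops to a double bond. C2-C7 drops to a single bond. Nothing is drawn as broken outright. At the saddle point the reacting atoms form a ring of five atoms.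

I need a convention now. For everything below, the level is B3LYP-D3(BJ)/def2-SVP in the gas phase and the energies are given in electronic energy, unless something else is named; a barrier is counted from the separated molecules. The geometries of the saddle point and of the minima on both sides were optimised there, and the other levels are single points on them.

My questions. How high is the barrier at the geometry's own level? What do the other two levels give for it? What is the reaction energy at each?

I take the geometry's own level and find a barrier in electronic energy above the separated molecules at B3LYP-D3(BJ)/def2-SVP in the gas phase that comes to 9.4 kcal/mol. Beside it stands a -41.2 kcal/mol reaction energy in electronic energy between the separate, relaxed molecules of the two sides at B3LYP-D3(BJ)/def2-SVP in the gas phase.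

Next I keep the functional and change the basis set. The single points yield a barrier in electronic energy above the separated molecules at B3LYP-D3(BJ)/def2-TZVP//B3LYP-D3(BJ)/def2-SVP in the gas phase that comes to 11.6 kcal/mol. As for the shift, in electronic energy in the gas phase, the change from B3LYP-D3(BJ)/def2-SVP to B3LYP-D3(BJ)/def2-TZVP//B3LYP-D3(BJ)/def2-SVP raises the barrier, counted from the separated molecules, by 2.3 kcal/mol. For the two sides the calculation has a -37.0 kcal/mol reaction energy in electronic energy between the separate, relaxed molecules of the two sides at B3LYP-D3(BJ)/def2-TZVP//B3LYP-D3(BJ)/def2-SVP in the gas phase.

Then the original basis set with the other functional. Here I get a barrier in electronic energy above the separated molecules at ωB97X-D/def2-SVP//B3LYP-D3(BJ)/def2-SVP in the gas phase that comes to 12.9 kcal/mol. With it comes a -46.9 kcal/mol reaction energy in electronic energy between the separate, relaxed molecules of the two sides at ωB97X-D/def2-SVP//B3LYP-D3(BJ)/def2-SVP in the gas phase. Against the geometry's own level, in electronic energy in the gas phase, the change from B3LYP-D3(BJ)/def2-SVP to ωB97X-D/def2-SVP//B3LYP-D3(BJ)/def2-SVP raises the barrier, counted from the separated molecules, by 3.6 kcal/mol. Outside that comparison, ωB97M-V/def2-TZVP, which benchmarks usually find more accurate, gives this step a reaction energy of -47.1 kcal/mol on the same geometries.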